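`[CH:3]#[N+:6][CH2-:1].CC(=O)O[CH:9]=[C:4](C)C>>CC(=O)O[C@@H:9]1[CH2:1][N:6]=[CH:3][C:4]1(C)C`

`[CH:3]#[N+:6][CH2-:1].C[C:4](C)=[CH:9]C=O>>C[C:4]1(C)[CH:3]=[N:6][CH2:1][C@@H:9]1C=O`

Taken from left to right as drawn, the one reaction is a 1,3-dipolar cycloaddition of a nitrile ylide to an alkene and so is the other.

Both reactions have the same nitrile ylide on the left-hand side, `[CH:3]#[N+:6][CH2-:1]`, a chain of C3, N6 and C1 with one hydrogen on C3, two hydrogens on C1, a formal positive charge on N6 and a formal negative charge on C1. The second molecule on that side is an alkene whose double bond joins C4, which carries two methyl groups, to C9, which carries one hydrogen and the group that varies. In the acetoxy member this alkene is `CC(=O)O[CH:9]=[C:4](C)C`; in the formyl member it is `C[C:4](C)=[CH:9]C=O`. The right-hand side of each reaction holds one product with a five-membered ring and no formal charges. In both members the ring runs from C9 through C1, N6, C3 and C4 back to C9. Two bonds form, C3-C4 and C1-C9. C4-C9 drops to a single bond, and the carbon-nitrogen triple bond of the ylide appears in the ring as a double bond. The one group that is changed is the substituent on C9: an acetoxy group, bound through its single-bonded oxygen, in the acetoxy member, and a formyl group, bound through its carbonyl carbon, in the formyl member. It sits directly on C9, an atom whose bonds change, on both sides of each reaction: on the left-hand side C9 is an alkene carbon, and on the right-hand side it is a ring carbon bonded to C1 and C4.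

Gas phase and electronic energy are common to the four reaction energies; the structures of reactants and products were optimised once, at B3LYP-D3(BJ)/def2-SVP, and both levels use them; which member has the lower, that is the more negative, reaction energy is said only for differences above 1.0 kcal/mol; for both members the reaction energy is taken between the separate, relaxed molecules of the two sides, right-hand side less left-hand side. The acetoxy member's reaction energy at B3LYP/def2-SVP amounts to -59.6 kcal/mol, the formyl member's to -55.5 kcal/mol; the two differ by 4.1 kcal/mol, with the acetoxy member the lower. Taken at B3LYP-D3(BJ)/def2-SVP, the reaction energy is -67.9 kcal/mol in the acetoxy member's case and -63.0 kcal/mol in the formyl member's; the acetoxy member's reaction energy is the lower of the two, by 4.9 kcal/mol. Subtracting the acetoxy member's reaction energy from the formyl member's gives the energy of a formal exchange: the formyl member's reaction forwards, the acetoxy member's backwards. The shifts from B3LYP/def2-SVP to B3LYP-D3(BJ)/def2-SVP are -8.3 kcal/mol (the acetoxy member) and -7.5 kcal/mol (the formyl member); with its sign, the difference is +4.1 kcal/mol before and +4.9 kcal/mol after the change, 0.8 kcal/mol apart. The count for this class covers 149 pairs built from 176 reactions: a reaction energy shifts by 7.4 kcal/mol in the median, a difference by 0.7 kcal/mol (sizes only); eight in ten differences change by 1.1 kcal/mol at most; for the 91 pairs that can be ranked at B3LYP/def2-SVP, the ranking at B3LYP-D3(BJ)/def2-SVP is the same in 84, reversed in 2 and too close to call in 5; that count includes this pair. Looking ahead to the next pair of this class, carry the difference at B3LYP/def2-SVP over unchanged; eight times out of ten the difference at B3LYP-D3(BJ)/def2-SVP lies within 1.1 kcal/mol of that; the ranking is kept in 84 of 91 ranked pairs; the 0.7 kcal/mol of a difference compares with 7.4 kcal/mol for a reaction energy on its own: at least double; agreement between the two settings is counted; the accuracy of either level is a separate matter. In this pair the difference changes by 0.8 kcal/mol, within the rule's 1.1 kcal/mol; at B3LYP/def2-SVP as at B3LYP-D3(BJ)/def2-SVP, the lower reaction energy belongs to the acetoxy member.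

How often such an estimate holds was counted on some computed cases of the class; for further cases it may hold less often.

On the same geometries the more reliable ωB97M-V/def2-TZVP gives reaction energies of -75.8 kcal/mol for the acetoxy member and -71.5 kcal/mol for the formyl member.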